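In `C/[C:1](=[CH:7]/[CH:9]=[N:4]/C(F)(F)F)[O:5][SiH:8](C)C>>C[C:1](/[CH:7]=[CH:9]\[N:4](C(F)(F)F)[SiH:8](C)C)=[O:5]` the bond to be made is N4-Si8 and the bond to be broken is O5-Si8.

The step drawn here, read from left to right, is a 1,5-shift of a silyl group from oxygen to nitrogen.

What is the starting molecule? It is an open chain without a ring, and its backbone runs through O5, C1, C7, C9 and N4. C1 carries a methyl group and is bonded to O5. C1-C7 is drawn as a double bond, and so is N4-C9. C7 and C9 each carry one hydrogen. The molecule is at once an enol silyl ether, at the O5 end, and an imine, at the N4 end.

What sits at the two ends of this backbone? O5 has two neighbours, C1 and Si8. N4 also has two neighbours, C9 and the carbon of a trifluoromethyl group. Si8 carries one hydrogen and two methyl groups besides O5, and all three stay on Si8 in the product.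

How do the two double bonds stand as drawn? On C1-C7, O5 and C9 lie on the same side. On N4-C9, C7 and the trifluoromethyl group lie on opposite sides.

What becomes of the backbone between O5 and N4? Its atoms stay joined in the same sequence, and the double bonds change places. C1-O5 rises to a double bond and C9-C7 rises to a double bond. C7-C1 drops to a single bond and N4-C9 drops to a single bond.

What is new in the product? O5 is now a carbonyl oxygen with C1 as its one neighbour, and N4 now bears Si8 as its third neighbour. As drawn, C1 and N4 lie on the same side of the new C7-C9 double bond.

In this class one molecule passes through the saddle point; level, geometries and harmonic frequencies: B3LYP-D3(BJ)/def2-SVP; an ideal gas, 298.15 K, 1 atm; barriers count from the reactant at its lowest located minimum. From electronic to Gibbs free energy a barrier adds three changes: zero-point energy, thermal enthalpy, and entropy times minus the temperature. In electronic energy 8.5 kcal/mol, in free energy 10.2 kcal/mol: this reaction's correction comes to +1.7 kcal/mol. The entropy term alone comes to +2.2 kcal/mol: a single molecule keeps its translation and nearly all its rotation on the way to the saddle point. In the 46 reactions counted for this class the median correction is +2.3 kcal/mol, four in five from +1.7 kcal/mol to +3.6 kcal/mol; here it lies at the lower end of that range. A margin of 1.3 kcal/mol around the electronic barrier plus 2.3 kcal/mol took in at least four in five of these reactions: keep it for a further reaction. For this reaction the sum is 10.8 kcal/mol, the computed barrier 10.2 kcal/mol: a gap of 0.6 kcal/mol, inside the margin.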